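`Clc1ccc(/[CH:6]=[S+:3]/[O-:1])cc1.N#CC[C:7]#[CH:9]>>N#CC[C:7]1=[CH:9][O:1][S:3][C@@H:6]1c1ccc(Cl)cc1`

`Clc1ccc(/[CH:6]=[S+:3]/[O-:1])cc1.FC(F)(F)[C:7]#[CH:9]>>FC(F)(F)[C:7]1=[CH:9][O:1][S:3][C@@H:6]1c1ccc(Cl)cc1`

The two reactions drawn here belong to one class: read from left to right, each is a 1,3-dipolar cycloaddition of a sulfine (a thiocarbonyl oxide) to an alkyne.

One group separates the two reactions, and it stands on C7: the cyanomethyl member carries a cyanomethyl group there, the trifluoromethyl member a trifluoromethyl group. In the cyanomethyl member, a methylene carbon links C7 to the cyano group; in the trifluoromethyl member, the carbon bonded to C7 bears three fluorine atoms. The rest of the drawing is common to both. The sulfine is the same molecule in each: C6 carries one hydrogen and a para-chlorophenyl ring and is double-bonded to S3, and S3, with a formal positive charge, is bonded to O1, with a formal negative charge. The partner in each is a terminal alkyne, with a triple bond between C7 and C9 and one hydrogen on C9. Two bonds form, C6-C7 and O1-C9, and no bond breaks as drawn. C6-S3 drops to a single bond and C7-C9 drops to a double bond. The changed group sits directly on C7, one end of the new C6-C7 bond, and its own atoms stand outside the bonds that change. Each product is a ring of five atoms, running O1, S3, C6, C7, C9 and back to O1. The formal charges are gone, C7-C9 is the double bond of the ring, and C6 is a stereocentre bearing hydrogen and the chlorophenyl ring, next to C7 with the changed group.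

The kind of energy and the level stay the same throughout: electronic energy, at B3LYP-D3(BJ)/def2-SVP; no lower barrier is named where the two lie within 1.0 kcal/mol; the energies in both media rest on the geometries optimised in the gas phase; a barrier means, for both members, the height above the separated molecules. In the gas phase the barrier is 7.3 kcal/mol for the cyanomethyl member and 4.4 kcal/mol for the trifluoromethyl member; between the two lies a gap of 2.9 kcal/mol, the trifluoromethyl member being the lower. For the cyanomethyl member the barrier in a conductor-like polarizable continuum model of acetonitrile is 11.9 kcal/mol, for the trifluoromethyl member it is 7.6 kcal/mol; the trifluoromethyl member's is the lower by 4.3 kcal/mol. From the gas phase to the conductor-like model of acetonitrile the cyanomethyl member's barrier moves by +4.6 kcal/mol and the trifluoromethyl member's by +3.2 kcal/mol: the gap (the trifluoromethyl member's barrier less the cyanomethyl member's) goes from -2.9 kcal/mol to -4.3 kcal/mol and so moves by 1.4 kcal/mol. Across 562 counted pairs of 457 reactions in this class, a gap moves by 0.4 kcal/mol in the median where a barrier moves by 3.0 kcal/mol (sizes alone), and by 1.0 kcal/mol or less in eight pairs of ten; where the gap is called in the gas phase, in 276 pairs, the order holds in the conductor-like model of acetonitrile in 221, turns in 1 and is too close to call in 54; the count takes in this pair too. When a further pair of the class is taken up, carry the gap over from the gas phase to the conductor-like model of acetonitrile unchanged and allow 1.0 kcal/mol, which covers eight cases of ten; against a gap's 0.4 kcal/mol, a barrier's own median move is 3.0 kcal/mol: twice as much or more; none of these numbers says how accurate the continuum model is. With 1.4 kcal/mol, the move of this pair's gap lies beyond the allowance of 1.0 kcal/mol; the order of the two holds, with the trifluoromethyl member the lower in the gas phase as in the conductor-like model of acetonitrile.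

How often such an estimate holds was counted on some computed cases of the class; for further cases it may hold less often.

The def2-SVP basis is too small for the bonds of oxidised sulfur. Outside that comparison, on the same geometries, the more reliable ωB97M-V/def2-TZVP gives gas-phase barriers of 17.4 kcal/mol for the cyanomethyl member and 14.4 kcal/mol for the trifluoromethyl member.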